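`O=c1o[cH:2][cH:7][cH:3][cH:5]1.NC(=O)[CH:6]=[CH2:1]>>NC(=O)[C@@H:6]1[C@H:5]2C(=O)O[C@H:2]([CH:7]=[CH:3]2)[CH2:1]1`

`O=c1o[cH:2][cH:7][cH:3][cH:5]1.Cc1ccc([CH:6]=[CH2:1])cc1>>Cc1ccc([C@H:6]2[C@@H:5]3C(=O)O[C@@H:2]([CH:7]=[CH:3]3)[CH2:1]2)cc1`

The pair shown is made of two reactions of a single class: each time, from left to right as drawn, a Diels-Alder reaction of a 2-pyrone with an alkene.

The single change between the two structures is the group on C6: a carbamoyl group in the carbamoyl member, a 4-methylphenyl group in the 4-methylphenyl member. The left-hand side of each member holds two molecules. One is the pyrone, whose ring runs from the ring oxygen through C2, C7, C3 and C5 to the ring carbonyl carbon. The other is an alkene with the double bond C6-C1, in which C1 is a terminal methylene carbon. The right-hand side of each member is one bridged bicyclic molecule, and each of its rings is six-membered. In both members, two bonds form, C5-C6 and C2-C1, and no bond breaks. C6-C1, C5-C3 and C7-C2 each drop to a single bond, and C3-C7 rises to a double bond. The varied group sits directly on C6, an atom whose bonds change, on both sides of both members. On the left-hand side, C6 is an alkene carbon with C1 as its neighbour. On the right-hand side, C6 is a ring carbon bound to C1 and C5. In the carbamoyl member, the carbonyl carbon of the group is the atom bound to C6, with its oxygen and nitrogen further off. In the 4-methylphenyl member, an aromatic ring carbon is bound to C6, and the methyl group stands further off, at the opposite end of that aromatic ring.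

Lower means more negative or less positive, and a lower member is named only where the two differ by more than 1.0 kcal/mol; the structures of reactants and products were optimised once, at B3LYP-D3(BJ)/def2-SVP, and their harmonic frequencies come from that level too; what is compared throughout is the reaction energy at B3LYP-D3(BJ)/def2-SVP in the gas phase; a reaction energy is, for both members, the difference between the separate, relaxed molecules of the two sides, left-hand side subtracted from right-hand side; in the free energies the temperature is 298.15 K and each molecule is an ideal gas at 1 atm; both reactions join two molecules into one; the entropy lost with the free motion of two molecules enters only the free energy, with a plus sign. Taken in electronic energy, the reaction energy is -26.6 kcal/mol in the carbamoyl member's case and -23.3 kcal/mol in the 4-methylphenyl member's; the two differ by 3.3 kcal/mol, with the carbamoyl member the lower. In free energy, -8.2 kcal/mol is computed as the reaction energy of the carbamoyl member, -4.6 kcal/mol as that of the 4-methylphenyl member: a difference of 3.6 kcal/mol, and the carbamoyl member lies lower. The difference, the 4-methylphenyl member's reaction energy less the carbamoyl member's, is itself a reaction energy: that of a formal exchange, the 4-methylphenyl member's reaction run forwards and the carbamoyl member's run backwards. As the kind of energy changes, the carbamoyl member's reaction energy shifts by +18.4 kcal/mol, the 4-methylphenyl member's by +18.7 kcal/mol; that takes the difference from +3.3 kcal/mol to +3.6 kcal/mol: a change of 0.3 kcal/mol. For this class the count runs over 168 pairs, which draw on 123 reactions: the median sizes are 18.7 kcal/mol for the shift of a reaction energy and 0.3 kcal/mol for the change of a difference; in eight pairs out of ten the change stays at 0.7 kcal/mol or less; a lower member is named in electronic energy in 118 pairs; in free energy that member stays lower in 105, gives way in none, and the call is too close in 13; this pair is one of the pairs counted for the class. For a pair of the class that was not counted, no correction is applied: the difference in electronic energy is taken over in free energy, and eight times out of ten that misses by 0.7 kcal/mol or less; of the 118 ranked pairs the ranking survives in 105; a difference changes by 0.3 kcal/mol in the median, a reaction energy on its own shifts by 18.7 kcal/mol: at least twice as much; agreement between the two settings is counted; the accuracy of the harmonic treatment is a separate matter. Held against that rule, this pair's difference changes by 0.3 kcal/mol, within the rule's 0.7 kcal/mol; in electronic energy as in free energy, the lower reaction energy belongs to the carbamoyl member.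

How often such an estimate holds was counted on some computed cases of the class; for further cases it may hold less often.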